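In `c1ccc([C:4]#[N+:1][S-:7])cc1.CC(C)[C:6]#[CH:2]>>CC(C)[c:6]1[s:7][n:1][c:4](-c2ccccc2)[cH:2]1`, a phenyl ring sits on C4, which is triply bonded to N1. N1 carries the positive formal charge and links C4 to S7, which carries the negative one. On the other partner, an isopropyl group sits on C6, and C2 bears a hydrogen. The step drawn here, read from left to right, is a 1,3-dipolar cycloaddition of a nitrile sulfide to an alkyne. Two bonds form, C4-C2 and S7-C6. The product contains a five-membered ring of sulfur, nitrogen and three carbons, with the phenyl ring and the isopropyl group as its substituents.

From these structures the forecaster reasoned that the phenyl ring should delocalise the charge of the dipole and make it a bit less reactive. The isopropyl group would slow the approach slightly. The forecaster expected the dipole to remain reactive because of a weak sulfur-nitrogen bond and little stabilisation of the dipole. For the energy of the whole step, the forecaster reasoned that two pi bonds would give way to two sigma bonds and an aromatic ring. The fragile dipole was thought to add to the energy released.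

How high the climb comes out, and how far the step descends, are questions for the calculation. Energies are given in electronic energy at ωB97M-V/def2-TZVP//B3LYP-D3(BJ)/def2-SVP in the gas phase and a barrier is counted from the separated molecules, unless something else is named. The climb to the saddle point comes to a barrier of 11.2 kcal/mol at ωB97M-V/def2-TZVP//B3LYP-D3(BJ)/def2-SVP in the gas phase, in electronic energy, above the separated molecules. The blind forecast of 18.0 kcal/mol for the barrier in electronic energy above the separated molecules at ωB97M-V/def2-TZVP//B3LYP-D3(BJ)/def2-SVP in the gas phase proved 6.8 kcal/mol too high.

The same saddle point can be put to other levels. One set of structures, the saddle point and the minima on both sides as optimised at B3LYP-D3(BJ)/def2-SVP, gives a barrier in electronic energy above the separated molecules in the gas phase of 6.8 kcal/mol at B3LYP-D3(BJ)/def2-SVP, 14.4 kcal/mol at B3LYP/6-31G(d), 12.9 kcal/mol at M06-2X/def2-TZVP, 13.3 kcal/mol at ωB97X-D/def2-TZVP and 11.2 kcal/mol at ωB97M-V/def2-TZVP. Three shifts can be read from this. First, set against B3LYP-D3(BJ)/def2-SVP, B3LYP/6-31G(d)//B3LYP-D3(BJ)/def2-SVP raises the barrier, counted from the separated molecules, by 7.6 kcal/mol; both barriers are in electronic energy in the gas phase. Second, set against B3LYP-D3(BJ)/def2-SVP, M06-2X/def2-TZVP//B3LYP-D3(BJ)/def2-SVP raises the barrier, counted from the separated molecules, by 6.1 kcal/mol; both barriers are in electronic energy in the gas phase. Third, set against B3LYP-D3(BJ)/def2-SVP, ωB97X-D/def2-TZVP//B3LYP-D3(BJ)/def2-SVP raises the barrier, counted from the separated molecules, by 6.5 kcal/mol; both barriers are in electronic energy in the gas phase.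

Where the step leads is the last matter. The separate molecules give a -85.9 kcal/mol reaction energy at ωB97M-V/def2-TZVP//B3LYP-D3(BJ)/def2-SVP in the gas phase, in electronic energy, between the separate, relaxed molecules of the two sides. The blind forecast of -72.0 kcal/mol for the reaction energy in electronic energy between the separate, relaxed molecules of the two sides at ωB97M-V/def2-TZVP//B3LYP-D3(BJ)/def2-SVP in the gas phase proved 13.9 kcal/mol too high. The path ends with a -79.9 kcal/mol reaction energy at ωB97M-V/def2-TZVP//B3LYP-D3(BJ)/def2-SVP in the gas phase, in electronic energy, between the minima at the two ends of the path. The geometry's own level gives a -73.1 kcal/mol reaction energy at B3LYP-D3(BJ)/def2-SVP in the gas phase, in electronic energy, between the minima at the two ends of the path.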